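`C[C@@:8]1(c2ccoc2)[CH2:6][O:2][C:9]1=O`

I begin with what is drawn. C8 carries a methyl group and a furan ring. It is also bonded to C6 and to C9. C6 is a methylene group, and its other neighbour is O2. C9 is a carbonyl carbon, and O2 is bonded to it as well. So the drawn molecule has a ring of four atoms. The reaction I have to follow is `C[C@@:8]1(c2ccoc2)[CH2:6][O:2][C:9]1=O>>C[C:8](c1ccoc1)=[C:9]=O.[CH2:6]=[O:2]`. The step drawn here, read from left to right, is a [2+2] cycloreversion of a beta-lactone to a ketene and a carbonyl compound.

Now the bookkeeping. C8-C6 breaks. O2-C9 breaks. C8-C9 rises to a double bond. C6-O2 rises to a double bond. So all four ring bonds are involved. On the right, C8 and C9 sit in the ketene, with the methyl group and the furan ring still on C8. C6 and O2 sit in formaldehyde. I commit to that list.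

What would one expect from these structures? The forecaster reasoned that the opening should cost energy overall. It reasoned that the exchange of bonds would outweigh what the opened ring gives back. So it expected a late transition state, with the ring already largely open. The forecaster thought that C8-C6 was the weaker bond. Stretching it should let C8 take up charge or radical character, with the methyl and furan groups helping. C6 should draw on the lone pairs of O2. O2-C9 should give way only once C8-C6 was largely gone. So the forecaster expected a single transition state and a path in two stages, with C8-C6 changing before O2-C9. The forecaster guessed one figure for the barrier as well. It expected the methyl and furan groups to lower the cost somewhat.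

Now I walk the path from the reactant end. I need my terms fixed. Barriers are counted from the minimum at the reactant end of the path; unless something else is named they are given in electronic energy, in the gas phase, at B3LYP-D3(BJ)/def2-SVP. By bond order is meant the Wiberg bond order in the IAO basis.

I watch the two bonds that break. They are my gauge along the whole stretch. On the way up I look at their lengths and their bond orders. In the calculation, 25% into the stretch of the path in which the bonds change, the electronic energy at B3LYP-D3(BJ)/def2-SVP in the gas phase stands at 27.5 kcal/mol above the minimum at the reactant end of the path; C8-C6 is 1.70 Å long (bond order 0.87), O2-C9 is 1.39 Å long (0.95).

Next I look for the top of the profile. Where does the transition state lie? The transition state lies at 73% of the stretch of the path in which the bonds change. How high is it? The calculation gives a 57.5 kcal/mol barrier in electronic energy above the minimum at the reactant end of the path at B3LYP-D3(BJ)/def2-SVP in the gas phase. Right beside it stands a 63.6 kcal/mol barrier in electronic energy above the minimum at the reactant end of the path at ωB97M-V/def2-TZVP//B3LYP-D3(BJ)/def2-SVP in the gas phase. I note both and move on.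

On the height: the blind forecast of 48.0 kcal/mol for the barrier in electronic energy above the minimum at the reactant end of the path at B3LYP-D3(BJ)/def2-SVP in the gas phase came out 9.5 kcal/mol too low. As for the position of the saddle point, the blind forecast that the transition state would be late holds: judged by how far the bond changes have come, the transition state is late.

Do C8-C6 and O2-C9 change together or one after the other? I read each bond on its own. By the calculation, C8-C6 reaches half of its change at 61% of the stretch of the path in which the bonds change, and O2-C9 reaches half of its change at 66% of that stretch. The blind forecast that C8-C6 would change before O2-C9 along the path stays open: the calculation does not settle it. And the shape of the profile: the forecast that the path would run in two stages does not hold: the path runs in one stage.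

One more look, at the close of the stretch. What remains of the two bonds there? In the computed path, 99% into the stretch of the path in which the bonds change, the electronic energy at B3LYP-D3(BJ)/def2-SVP in the gas phase stands at 46.3 kcal/mol above the minimum at the reactant end of the path; C8-C6 is 2.62 Å long (bond order 0.06), O2-C9 is 2.30 Å long (0.06). At 99% of that stretch the path is not yet at its end: the energy there lies 14.8 kcal/mol above the minimum at the product end of the path. The calculation finds a reaction energy of 31.5 kcal/mol in electronic energy between the minima at the two ends of the path at B3LYP-D3(BJ)/def2-SVP in the gas phase.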